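Which bonds have to be made and broken in `CC[C:2]#[N+:8][CH2-:4].C/[CH:5]=[CH:1]/C=O>>CC[C:2]1=[N:8][CH2:4][C@H:1](C=O)[C@H:5]1C`, and how high is the barrier of this step? As drawn, from left to right, this step is a 1,3-dipolar cycloaddition of a nitrile ylide to an alkene.

Two bonds have to be made, C2-C5 and C4-C1, and as drawn no bond breaks outright. C5-C1 drops to a single bond. No hydrogen changes its atom, and neither molecule loses a group.

The ylide is `CC[C:2]#[N+:8][CH2-:4]`. Its three reacting atoms form a chain: C4 is a methylene end with a formal negative charge, N8 bears a formal positive charge and is drawn with a triple bond to C2, and C2 bears an ethyl group. The two ends of this chain, C2 and C4, are the atoms that take up the new bonds.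

The alkene is `C/[CH:5]=[CH:1]/C=O`, an unsaturated aldehyde. C5 bears a methyl group and one hydrogen, C1 bears the aldehyde group and one hydrogen, and the methyl and aldehyde groups stand trans across the double bond as drawn. The drawn pairing joins C2 to the methyl-bearing C5 and C4 to the aldehyde-bearing C1. In the transition state of this step the aldehyde's carbonyl group is turned s-trans to the reacting C5-C1 double bond.

The product, `CC[C:2]1=[N:8][CH2:4][C@H:1](C=O)[C@H:5]1C`, holds a new five-membered ring of C2, N8, C4, C1 and C5, with no formal charge left on any atom. Its one ring double bond joins C2 and N8, and C2 keeps its ethyl group. C4 is now a ring methylene group, while C1 and C5 are stereocentres bearing the aldehyde and methyl groups.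

Counted from the complex of the two partners: electronic energies, gas phase, geometries from B3LYP-D3(BJ)/def2-SVP throughout. From the separated molecules this step's barrier at M06-2X/def2-TZVP reads 1.4 kcal/mol; they first bind to a complex 5.0 kcal/mol below them, and from that complex the barriers here are counted. This step's barrier reads 6.4 kcal/mol at M06-2X/def2-TZVP and 6.5 kcal/mol at ωB97M-V/def2-TZVP, a move by +0.1 kcal/mol. For that change the class's median is 0.0 kcal/mol over 193 steps computed alike; eight of ten lie between -0.3 kcal/mol and +0.5 kcal/mol; this step lies inside that span. Between M06-2X/def2-TZVP and ωB97M-V/def2-TZVP the class's median move is small, 0.0 kcal/mol: on a next step of this class computed alike it is the allowance that counts: 0.5 kcal/mol around the barrier at M06-2X/def2-TZVP with the median added, as in eight of ten or more of these steps. On this step itself 6.4 kcal/mol with the median added gives 6.4 kcal/mol, 0.1 kcal/mol from the 6.5 kcal/mol at ωB97M-V/def2-TZVP: within that allowance; without the median added the miss is 0.1 kcal/mol; this step is itself among the 193 steps counted.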